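Let us start with the drawing, so look at this reaction with me: `O=c1o[cH:8][cH:9][cH:1][c:2]1F.FC(F)(F)c1ccc([C:4]#[CH:3])cc1>>O=C1O[C@@H:8]2[CH:9]=[CH:1][C@@:2]1(F)[C:4](c1ccc(C(F)(F)F)cc1)=[CH:3]2`. What sits on the reacting atoms? On the ring, C2 carries the fluorine and stands next to the ring carbonyl carbon, while C8 carries a hydrogen and is bonded to the ring oxygen. On the alkyne, C4 carries the aryl ring with its trifluoromethyl group, and C3 carries a hydrogen. Which bonds must change? Two bonds form, C2-C4 and C8-C3. C2-C1 and C9-C8 each drop to a single bond, and C1-C9 rises to a double bond. You see C4-C3 drawn triple on the left and double on the right.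

As drawn, from left to right, this step is a Diels-Alder reaction of a 2-pyrone with an alkyne.

What would you guess from these structures alone? The forecaster judged both partners to be electron-poor. It reasoned that neither partner would strongly activate the other. The forecaster thought an alkyne would be a slower partner than an alkene because its approach should force more bending. The fluorine on C2 was expected to add a cost at a carbon that must pyramidalize. The forecaster reasoned that trading two pi bonds for two sigma bonds should release energy. It thought the lost delocalization of the pyrone and the bridged bicyclic product should reduce that release.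

So how high is the barrier? The level is ωB97M-V/def2-TZVP//B3LYP-D3(BJ)/def2-SVP in the gas phase and the energies are given in electronic energy, unless something else is named; a barrier is counted from the separated molecules. On that footing, the calculation finds a barrier of 20.7 kcal/mol in electronic energy above the separated molecules at ωB97M-V/def2-TZVP//B3LYP-D3(BJ)/def2-SVP in the gas phase. The blind forecast of 28.0 kcal/mol for the barrier in electronic energy above the separated molecules at ωB97M-V/def2-TZVP//B3LYP-D3(BJ)/def2-SVP in the gas phase was 7.3 kcal/mol too high.

Now you go through the kinds of energy. Zero-point energy is the vibrational energy that a molecule keeps even at absolute zero. Include it and you have a barrier of 21.2 kcal/mol in electronic energy with zero-point energy above the separated molecules at ωB97M-V/def2-TZVP//B3LYP-D3(BJ)/def2-SVP in the gas phase. Enthalpy comes next, with a barrier of 20.9 kcal/mol in enthalpy above the separated molecules at ωB97M-V/def2-TZVP//B3LYP-D3(BJ)/def2-SVP in the gas phase. What about free energy? Going from electronic energy to free energy (harmonic, 1 atm) at B3LYP-D3(BJ)/def2-SVP in the gas phase raises the barrier, counted from the separated molecules, by 13.0 kcal/mol. The same saddle point then has a barrier of 33.7 kcal/mol in free energy (harmonic, 1 atm) above the separated molecules at ωB97M-V/def2-TZVP//B3LYP-D3(BJ)/def2-SVP in the gas phase. Treat the low modes separately and you read a barrier of 35.2 kcal/mol in free energy (low modes after Grimme, 1 atm) above the separated molecules at ωB97M-V/def2-TZVP//B3LYP-D3(BJ)/def2-SVP in the gas phase. Turn to the other standard state and you find a barrier of 31.8 kcal/mol in free energy (harmonic, 1 M) above the separated molecules at ωB97M-V/def2-TZVP//B3LYP-D3(BJ)/def2-SVP in the gas phase. With both choices made, the saddle point has a barrier of 33.3 kcal/mol in free energy (low modes after Grimme, 1 M) above the separated molecules at ωB97M-V/def2-TZVP//B3LYP-D3(BJ)/def2-SVP in the gas phase.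

Where does the step lead? The path has a reaction energy in electronic energy between the minima at the two ends of the path at B3LYP-D3(BJ)/def2-SVP in the gas phase that comes to -29.2 kcal/mol. It also has a reaction energy in electronic energy between the minima at the two ends of the path at ωB97M-V/def2-TZVP//B3LYP-D3(BJ)/def2-SVP in the gas phase that comes to -33.5 kcal/mol. The two sides show a reaction energy in electronic energy between the separate, relaxed molecules of the two sides at ωB97M-V/def2-TZVP//B3LYP-D3(BJ)/def2-SVP in the gas phase that comes to -39.6 kcal/mol. The blind forecast of -21.0 kcal/mol for the reaction energy in electronic energy between the separate, relaxed molecules of the two sides at ωB97M-V/def2-TZVP//B3LYP-D3(BJ)/def2-SVP in the gas phase was 18.6 kcal/mol too high.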